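Let us put the step on the board: `C(Sc1ccc(cc1)F)[C@@H]1[C@@H](O)[C@@H]([OH:2])[C@H](O1)O.C1CCCN1c1cc[n+:7]([C:5](=O)C(C)C)cc1.C(=O)([O-:4])C(C)C>>c1(SC[C@H]2O[C@@H]([C@@H]([C@@H]2O)[O:2][C:5](C(C)C)=O)O)ccc(F)cc1.O=C(C(C)C)[OH:4].c1(cc[n:7]cc1)N1CCCC1`.

The forecaster pictured O2 attacking C5 and O4 pulling H2 away as the neutral pyridine left, all in one transition state. The step is an acyl transfer from an acyl pyridinium ion to an alcohol, with a carboxylate taking the proton.

Let us read the drawing. In the substrate, O2 is a hydroxyl oxygen and carries H2. In the isobutyryl pyrrolidinopyridinium, C5 is the carbonyl carbon and is bonded to N7, the positively charged ring nitrogen. O4 is the charged oxygen of the isobutyrate. Across the arrow, O2-C5 and H2-O4 form, while C5-N7 and O2-H2 break.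

Now we follow the forecaster's reasoning on the height of the step. In the gas phase the forecaster expected the partners to lie as a tightly bound ion pair. The forecaster reasoned that this minimum would raise the barrier, since the carboxylate would have to reorganise to take the proton. Against that, the acyl pyridinium should be a very strong electrophile. The pyridine should be a good leaving group, and charge neutralisation should pay back some of the cost. The forecaster weighed these pulls against one another to reach a figure for the barrier.

For C5-N7 the forecaster expected a bond clearly stretched and partly broken at the saddle point. The positively charged ring should be a good nucleofuge, and the incoming oxygen should push it out. The forecaster reasoned that the carbonyl adduct would be barely bound.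

For the proton the forecaster reasoned that a free alkoxide would not form, so attack at C5 would need substantial deprotonation. Bonding between O2 and C5 should acidify the hydroxyl. H2 should therefore sit near the middle, with O2-H2 stretched.

Now we turn to the calculation. Energies are gas-phase electronic energy, measured from the starting minimum; at the start of the path the molecules form one complex. Both geometries and energies were taken from OrbMol v2, which is a neural network potential. The potential imitates ωB97M-V with def2-TZVPD. Electronic energies were corrected by a small network taught on similar steps at the potential's target DFT level.

How high is the step? The calculation yields a barrier that comes to 8.6 kcal/mol. The blind guess of 12.0 kcal/mol for the barrier lay 3.4 kcal/mol too high. For the energy across the step, we have a -19.7 kcal/mol reaction energy between the minima at either end, where the products stay together as one complex. The barrier is counted from a single conformer and arrangement of the partners, and a lower one may exist.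

On to the bonds, and a word on what we mean by a bond order: GFN2-xTB gave the bond orders, of Wiberg's kind. The computed saddle point has an O2-C5 separation of 2.01 Å in the transition structure, and we write beside it O2-C5 measuring 1.35 Å at the end of the path. At the proton's new partner we read H2-O4 measuring 1.08 Å in the transition structure, next to H2-O4 measuring 1.03 Å at the product end of the path. The bond orders of this pair show O2-C5 with a bond order of 0.29 at the saddle and H2-O4 with a bond order of 0.61.

Now the link to the pyridine nitrogen. Its bond order gives C5-N7 with a bond order of 0.85. On the board we set C5-N7 measuring 1.45 Å at the reactant end of the path, and then C5-N7 measuring 1.51 Å in the transition state. The guess of 1.75 Å for C5-N7 lay 0.24 Å too long.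

That leaves the hydroxyl proton. Here the computed structure has O2-H2 with a bond order of 0.22. We write down O2-H2 measuring 1.01 Å at the start of the path, and beside it O2-H2 measuring 1.39 Å in the transition structure. The guess of 1.20 Å for O2-H2 proved 0.19 Å too short. Zero-point energy is not part of the electronic energies, while a hydrogen moves in this step. The drawing leaves out a hydrogen bond from the former H2 to N7, present at the end. A hydrogen bond that is not drawn joins a hydroxyl hydrogen that stays on its atom to an oxygen (two bonds from O4) at all three points. A hydrogen bond that is not drawn joins another hydroxyl hydrogen that stays on its atom to O2 at all three points. At the end of this path the pyridine has left the carbon; a shallow tetrahedral adduct on the way is not ruled out at the reference level.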